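In `[CH2:1]=[N+:5]=[N-:2].COC(=O)[C:9](OC(C)=O)=[CH2:3]>>COC(=O)[C@:9]1(OC(C)=O)[N:2]=[N:5][CH2:1][CH2:3]1`, the bonds to be made are C1-C3 and N2-C9. The step drawn here, read from left to right, is a 1,3-dipolar cycloaddition of a diazo compound to an alkene.

Outright, no bond breaks in this drawing. C1-N5 drops to a single bond, and C3-C9 drops to a single bond. N5-N2 is drawn as a double bond on both sides of the arrow.

The partner on the left, `[CH2:1]=[N+:5]=[N-:2]`, is diazomethane, a chain of three atoms running C1, N5, N2. The positive formal charge stands on the middle atom N5 and the negative formal charge on the outer atom N2. C1 carries two hydrogens and nothing else.

The partner on the right, `[CH2:3]=[C:9](OC(C)=O)C(=O)OC`, is an alkene whose two carbons are substituted in different ways. C3 is a methylene end with two hydrogens. C9 carries no hydrogen: it bears a methyl ester group, attached through the carbonyl carbon, and an acetoxy group, attached through its oxygen.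

The two ends of the diazo chain meet the two ends of the alkene. C1 bonds to C3, which joins the two methylene carbons to one another, and N2 bonds to C9, the carbon with both substituents. The two new bonds therefore differ in kind as drawn. C1-C3 is a new carbon-carbon bond between atoms that bear only hydrogen as substituents, and N2-C9 is a new carbon-nitrogen bond whose carbon holds the ester and acetoxy groups.

The product, `COC(=O)[C@@:9]1(OC(C)=O)[CH2:3][CH2:1][N:5]=[N:2]1`, is a five-membered ring made up of C9, N2, N5, C1 and C3, and it carries no formal charge at any atom. C9 now has four different neighbours: N2, C3, the ester carbon and the acetoxy oxygen. The product is drawn with one configuration at that carbon. C1 and C3 remain methylene carbons, side by side in the ring, and both substituents stay on C9.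

At the saddle point the reacting atoms C1, C3, C9, N2 and N5 form a ring of five atoms, and the carbonyl group of the methyl ester is s-cis to the reacting C3-C9 double bond.

At B3LYP-D3(BJ)/def2-SVP in the gas phase: electronic energies, counted from the complex of the two partners; a bond's progress is the share made of its change in Wiberg bond order between the path's two ends. This step's barrier is 12.2 kcal/mol and its reaction energy -24.2 kcal/mol. The saddle point in numbers: C1-C3 2.11 Å (bond order 0.41) and N2-C9 2.55 Å (bond order 0.18). On the mean the two forming bonds have come 30% of their way at the saddle point; the 657 steps of its class computed alike show a median of 34%, eight of ten between 27% and 39%: this step lies inside that span. Up to a reaction energy of -23.3 kcal/mol, their median, these steps make up the more downhill half, with saddle points at a median of 32%; the other half at 37%: in this class the bonds have come less far at the saddle points of the more downhill steps; this step is of the more downhill half. Taken class by class, 87 classes computed alike: the classes' saddle points lie at a median of 27% in the third with the most downhill median reaction energies (-107.9 kcal/mol to -31.5 kcal/mol), 39% in the middle third, 51% in the third at the uphill end (-9.5 kcal/mol to +39.7 kcal/mol); this step's class, at -23.3 kcal/mol, belongs to the middle third; for related steps textbooks know this direction, the more downhill the earlier the saddle point, as the Hammond postulate. For steps of this kind the more reliable ωB97M-V/def2-TZVP puts the reaction energy about 8 kcal/mol lower than B3LYP-D3(BJ)/def2-SVP does, which would make it about -32 kcal/mol for this step. At ωB97M-V/def2-TZVP the median reaction energy for this step's class would be about -31 kcal/mol in place of -23.3 kcal/mol.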